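`CC(C)C[C@H:4]([CH:7]=[CH2:3])[O:6][C:1](C)=[CH2:2]>>CC(C)C/[CH:4]=[CH:7]\[CH2:3][CH2:2][C:1](C)=[O:6]`

`C[C:1]([O:6][C@@H:4](c1ccco1)[CH:7]=[CH2:3])=[CH2:2]>>C[C:1](=[O:6])[CH2:2][CH2:3]/[CH:7]=[CH:4]\c1ccco1`

Each of the two reactions drawn here, read from left to right, is a Claisen-type [3,3]-sigmatropic rearrangement of an allyl vinyl or allyl aryl ether, sulfide or amine.

Both reactions start from an ether of the same build. O6 is bonded to C1 and to C4. C1 carries a methyl group and a double bond to its methylene end, C2. C4 carries a hydrogen and a vinyl group, in which C7 is double-bonded to the terminal carbon C3. The reacting atoms run in a chain of six, C2, C1, O6, C4, C7, C3, and the two ends of that chain are the atoms that join. In both reactions C2-C3 forms and O6-C4 breaks, in the same step. C1-O6 rises to a double bond, C4-C7 rises to a double bond, C2-C1 drops to a single bond and C7-C3 drops to a single bond. One group is changed: the remaining substituent on C4, an atom that loses a bond. In the isobutyl member it is a branched four-carbon chain, joined to C4 through its methylene carbon. In the 2-furyl member it is a furan ring of five atoms, joined to C4 through the ring carbon next to the ring oxygen. Each product is a methyl ketone: C1 is the carbonyl carbon, C2 and C3 form a two-carbon link, and the double bond C7-C4 carries the changed group on C4, drawn cis to C3.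

The two barriers have the same kind of zero: the reactant at its lowest located minimum; gaps of 1.0 kcal/mol or less are left uncalled; both levels use one set of geometries, optimised at B3LYP-D3(BJ)/def2-SVP; electronic energy and the gas phase apply to every barrier here. At B3LYP/def2-SVP one finds a barrier of 31.6 kcal/mol for the isobutyl member and of 24.8 kcal/mol for the 2-furyl member; the gap is 6.8 kcal/mol, and the lower barrier is the 2-furyl member's. For the isobutyl member the barrier at B3LYP-D3(BJ)/def2-SVP is 28.4 kcal/mol, for the 2-furyl member it is 21.8 kcal/mol; between the two lies a gap of 6.6 kcal/mol, the 2-furyl member being the lower. The barriers move by -3.2 kcal/mol for the isobutyl member and by -3.0 kcal/mol for the 2-furyl member between B3LYP/def2-SVP and B3LYP-D3(BJ)/def2-SVP; the 2-furyl member's barrier less the isobutyl member's makes a gap of -6.8 kcal/mol before the change and of -6.6 kcal/mol after, a move of 0.2 kcal/mol. For the 1,500 pairs counted in this class, which 1,538 reactions make up, a single barrier moves by a median of 3.3 kcal/mol, the gap of a pair by a median of 0.5 kcal/mol, signs left aside; eight of ten gaps stay within 1.0 kcal/mol; of the 877 pairs whose gap is called at B3LYP/def2-SVP, the order at B3LYP-D3(BJ)/def2-SVP is the same in 732, the reverse in none and too close to call in 145; the count takes in this pair too. With a further pair of the class in view, take the gap at B3LYP/def2-SVP as the estimate of the gap at B3LYP-D3(BJ)/def2-SVP, usually to within 1.0 kcal/mol; a single barrier is another matter: its median move, 3.3 kcal/mol, is at least twice the gap's, 0.5 kcal/mol; none of these numbers says how accurate either level is. This pair's gap moves by 0.2 kcal/mol, within the allowance of 1.0 kcal/mol; and the order stands: the lower barrier is the 2-furyl member's at B3LYP/def2-SVP and at B3LYP-D3(BJ)/def2-SVP.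

How often such an estimate holds was counted on some computed cases of the class; for further cases it may hold less often.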